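A: The forecaster had the structures, the list of bonds that change, the level, the medium and the question asked. It had no number from the calculation. The step as drawn is `COC(OC)[C:7]1=[C:6](C)[C:5](=O)[C:2](=[O:3])[O:4]1>>COC(OC)[C:7]([C:6](C)=[C:5]=O)=[O:4].[C-:2]#[O+:3]`.

B: Name the step for me.

A: The step drawn here, read from left to right, is a loss of carbon monoxide from a furan-2,3-dione to an alpha-oxoketene.

B: Then read me the ring on the left.

A: The ring has five atoms: O4, C2, C5, C6 and C7. C2 carries O3 as a carbonyl oxygen, and C5 carries a carbonyl oxygen of its own. C6 bears a methyl group. C7 bears the carbon with the two methoxy groups.

B: What has to happen to that ring?

A: O4-C2 and C2-C5 break, and C2 leaves with O3 as the small product. C2-O3 rises to a triple bond. O4-C7 rises to a double bond, C5-C6 rises to a double bond, and C6-C7 drops to a single bond. C5 ends as the central carbon of the ketene, and O4 ends as the carbonyl oxygen on C7.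

B: What did the forecaster make of the two bonds to C2?

A: The forecaster reasoned that the bond between two adjacent carbonyl carbons was weak and already long in the reactant. It expected C2-C5 to be the more stretched of the two at the transition state. The forecaster reasoned that C2 would keep some contact with O4 until the new carbonyl on C7 was established, so O4-C2 should stretch less.

B: And the height of the climb, and the look of the saddle point?

A: The forecaster inferred its barrier from the moderate heating it assumed for such extrusions. The forecaster judged the transition state central on account of that barrier and a near thermoneutral balance.

B: Now the calculation. How high is the climb?

A: Barriers are counted from the reactant at its lowest located minimum; unless something else is named they are given in enthalpy, in the gas phase, at ωB97M-V/def2-TZVP//B3LYP-D3(BJ)/def2-SVP. The calculation gives a 28.2 kcal/mol barrier in enthalpy above the reactant at its lowest located minimum at ωB97M-V/def2-TZVP//B3LYP-D3(BJ)/def2-SVP in the gas phase. The blind forecast of 29.0 kcal/mol for the barrier in enthalpy above the reactant at its lowest located minimum at ωB97M-V/def2-TZVP//B3LYP-D3(BJ)/def2-SVP in the gas phase came out 0.8 kcal/mol too high, which counts as a hit.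

B: Take the oxygen side of C2 next. What are its distances?

A: The path has O4-C2 measuring 1.38 Å at the reactant end of the path and O4-C2 measuring 2.10 Å at the transition state. The forecast of 1.72 Å for O4-C2 came out 0.38 Å too short.

B: And the carbon side of C2?

A: The optimised structures have C2-C5 measuring 1.56 Å at the reactant end of the path and C2-C5 measuring 2.09 Å at the transition state. The forecast of 2.15 Å for C2-C5 came out 0.06 Å too long, which counts as a hit. The forecast that C2-C5 would be the more stretched of the two bonds does not hold: O4-C2 has lengthened more.

B: Distances alone leave the electrons out. What do the bond orders say?

A: Bond orders are Wiberg bond orders in the IAO basis and charges are IAO charges, at B3LYP-D3(BJ)/def2-SVP. For the two bonds that break, the bond order of O4-C2 at the transition state, 0.23, is smaller than that of C2-C5, 0.35. The remaining ring bonds and the departing carbonyl show an O4-C7 bond order of 1.59 at the transition state and a C5-C6 bond order of 1.42, beside a C2-O3 bond order of 2.40 and a C6-C7 bond order of 1.21.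

B: Where does the charge sit on the way there?

A: At the departing carbon the calculation has 0.47 e on C2 at the reactant end of the path and 0.27 e on C2 at the transition state. The ring oxygen carries -0.31 e on O4 at the reactant end of the path and -0.41 e on O4 at the transition state. The future ketene carbon carries 0.30 e on C5 at the reactant end of the path and 0.42 e on C5 at the transition state.

B: How far have the two breaking bonds come, and how many stages does the path have?

A: O4-C2 has covered 78% of the way to its product bond order, and C2-C5 has covered 60% of the way to its product bond order. On average the two breaking bonds stand at 69% of their change in bond order. The path has a single stage, and along the path C2-C5 lags behind O4-C2. The blind forecast that the transition state would be central does not hold: the saddle point is late.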